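The question is how high the barrier of the step `CCOC[C:1]#[CH:8].C[S:5][OH:6]>>CCOC/[CH:1]=[CH:8]/[S@:5](C)=[O:6]` lies and what its transition state looks like.

The forecaster could see the structures, the bonds that change, the level and the medium; it saw no number of the calculation. The step drawn here, read from left to right, is a syn addition of a sulfenic acid to an alkyne over five centres, giving the vinyl sulfoxide. Partner A is `[CH:8]#[C:1]COCC`, which bears C1 and C8, and partner B is `C[S:5][OH:6]`, which bears S5, O6 and H6. Anyone can read the essentials off the drawing. In partner A, C8 is the terminal carbon of the triple bond and carries one hydrogen. C1 is the inner carbon, and it carries a methylene group that leads through an ether oxygen to an ethyl group. In partner B, S5 carries a methyl group and O6, and O6 carries H6. On the right of the arrow, S5 is bonded to C8 and the former H6 sits on C1. Two bonds form, C1-H6 and C8-S5, and one breaks, O6-H6. The triple bond C1-C8 is drawn as a double bond in the product, with the ether chain and the sulfur on opposite sides of it. The sulfur-oxygen link, single on the left, is drawn double on the right.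

The forecaster pictured sulfur attacking C8 while O6 handed H6 to C1 in one cyclic event. The forecaster reasoned that forming two new bonds at the expense of one pi bond and the oxygen-hydrogen bond would release much energy. It concluded that this release would hold the barrier down. The forecaster assumed that the large sulfur atom would keep the carbon-sulfur bond long at the transition state. H6 was expected to stand roughly midway between O6 and C1. The forecaster inferred a central transition state from the energy released and from a fairly synchronous pericyclic character.

Now to the calculation, and to the energies that the answer needs. Barriers are counted from the separated molecules; unless something else is named they are given in enthalpy, in the gas phase, at ωB97X-D/def2-TZVP//B3LYP-D3(BJ)/def2-SVP. The path itself comes next: along the path the bonds change in one stage, and the saddle point has a single imaginary frequency of 849i cm-1. The motion in that mode is mainly a matter of the travelling hydrogen. Of the stretching of the three forming and breaking bonds in the imaginary mode, C1-H6 makes up 57%. Of the stretching of the three forming and breaking bonds in the imaginary mode, O6-H6 makes up 42%. Of the stretching of the three forming and breaking bonds in the imaginary mode, C8-S5 makes up 1%.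

How high is the climb? Splitting the transition state into its two partners gives a first account of it: the 19.2 kcal/mol of electronic energy to distort partner A, the 18.4 kcal/mol of electronic energy to distort partner B and the electronic interaction energy of -29.2 kcal/mol between them add up to the barrier of 8.4 kcal/mol in electronic energy above the separated molecules at B3LYP-D3(BJ)/def2-SVP in the gas phase. The height asked for in the question is a barrier of 12.6 kcal/mol in enthalpy above the separated molecules at ωB97X-D/def2-TZVP//B3LYP-D3(BJ)/def2-SVP in the gas phase. The blind forecast of 22.0 kcal/mol for the barrier in enthalpy above the separated molecules at ωB97X-D/def2-TZVP//B3LYP-D3(BJ)/def2-SVP in the gas phase lies 9.4 kcal/mol over the calculated value. Between the two sides of the step the calculation places a reaction energy of -32.2 kcal/mol in enthalpy between the separate, relaxed molecules of the two sides at ωB97X-D/def2-TZVP//B3LYP-D3(BJ)/def2-SVP in the gas phase.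

What does the saddle point look like? For the hydrogen on its way to carbon, the optimised structure has a C1-H6 distance of 1.46 Å at the transition state. The forecast of 1.45 Å for C1-H6 is 0.01 Å shorter than the calculated value and counts as a hit. The new bond to sulfur stands at a C8-S5 distance of 2.31 Å. The forecast of 2.35 Å for C8-S5 is 0.04 Å longer than the calculated value and counts as a hit. The breaking bond is described by an O6-H6 distance of 0.98 Å at the reactant end of the path and an O6-H6 distance of 1.16 Å at the transition state. For comparison, the finished bonds have a C1-H6 distance of 1.10 Å at the product end of the path and a C8-S5 distance of 1.81 Å.

Lengths alone leave open how far each bond has come, and bond orders and charges address that. The bond orders are of Wiberg's kind, in the IAO basis and the charges are IAO charges, at B3LYP-D3(BJ)/def2-SVP. At the saddle point the computed values are C1-H6 with a bond order of 0.34 at the transition state, C8-S5 with a bond order of 0.43 and O6-H6 with a bond order of 0.53. Beside them stands C1-C8 with a bond order of 2.33. By both distance and bond order, H6 lies nearer to O6 than the forecast of roughly midway had placed it. On sulfur the calculation has a charge of 0.32 e on S5 at the reactant end of the path and a charge of 0.65 e on S5 at the transition state. The inner alkyne carbon has a charge of -0.04 e on C1 at the reactant end of the path and a charge of -0.19 e on C1 at the transition state. Between the partners, partner B has given up 0.20 e of charge at the transition state, and partner A has taken up 0.20 e of charge at the transition state. The frontier orbitals of the separate molecules belong here too: the gap from the HOMO of partner A to the LUMO of partner B at B3LYP-D3(BJ)/def2-SVP, 7.2 eV, is larger than the gap from the HOMO of partner B to the LUMO of partner A at B3LYP-D3(BJ)/def2-SVP, 6.7 eV.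

Bond by bond, the progress reads as follows. C1-H6 has made 37% of its change in bond order at the transition state. C8-S5 has made 49% of its change in bond order. O6-H6 has made 32% of its change in bond order. C1-H6 and O6-H6 are about equally far along at the transition state, and at the transition state, C8-S5 is further along than O6-H6. The three forming and breaking bonds have made 40% of their change in bond order on average at the transition state. Concerning the position of the saddle point on the path, the blind forecast that the transition state would be central does not hold: this is an early transition state.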